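The forecaster looked at `CC(C)[N@H+:4](CCCOc1ccc(-c2cccnc2)cc1)[C@:9](Oc1ccccc1)(OC(C)(C)C)[O-:1].[nH:7]1[c:8](cccc1)=[O:5]>>c1cc(ccc1-c1cccnc1)OCCC[N:4](C(C)C)[C@:9](Oc1ccccc1)(OC(C)(C)C)[OH:1].[OH:5][c:8]1[n:7]cccc1` and thought of the pyridone as a shuttle with two working ends. What happens here is a proton relay through 2-pyridone which converts a zwitterionic tetrahedral adduct into the neutral one.

The forecaster judged the alkoxide oxygen O1 a powerful base and the ammonium at N4 a strong acid. It reasoned that N4 and O1 stood about as far apart as N7 and O5 in the pyridone, so the partners should come together with little effort. Each proton would then move nearly in a straight line. The forecaster expected almost no shift of the heavy atoms. It thought the pyridone would have to give up its amide-type character and that the two protons would have to move in a coordinated way, so some barrier should remain.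

For the transition state, the two protons were expected to stand at different stages. The forecaster reasoned that the alkoxide would pull hardest and that the pyridone would give up H7 fairly readily. It concluded that H7 should sit largely on O1, with that bond only modestly stretched beyond a normal hydroxyl bond. The forecaster thought O5 a weak base until N7 had lost its proton. H4 should stay attached to N4, though stretched, as O5 began to pull on it.

Now the calculation. The origin of both energies and geometries is OrbMol v2, which is a neural network potential. Barriers start from the path's first minimum, in gas-phase electronic energy; at the reactant end the molecules lie together as a single complex.

For this pair of molecules, the computation yields a 6.5 kcal/mol barrier. The blind guess of 3.0 kcal/mol for the barrier turned out 3.5 kcal/mol too low. The step as a whole carries a 1.3 kcal/mol reaction energy, between the minima at either end, with the products together as one complex. Only one starting conformer and arrangement of the partners was followed.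

Next come the atoms of the pyridone. On the ring nitrogen, the reactant side shows N7-H7 measuring 1.05 Å in the path's first minimum, and the saddle point shows N7-H7 measuring 1.40 Å at the saddle. On the exocyclic oxygen, the product side shows H4-O5 of length 1.00 Å at the product end of the path, and the saddle point shows H4-O5 of length 1.48 Å at the saddle point.

Bond orders are Wiberg values, by GFN2-xTB. For these two contacts, the saddle point has a bond order of 0.31 for N7-H7 at the transition state and a bond order of 0.20 for H4-O5. The two carbon-oxygen bonds there carry a bond order of 1.12 for C9-O1 and a bond order of 1.38 for O5-C8.

Now the proton arriving on the alkoxide oxygen. The saddle point has a bond order of 0.55 for O1-H7. The product side shows O1-H7 measuring 0.99 Å at the product end, and the saddle point shows O1-H7 at 1.12 Å at the saddle. The forecast of 1.10 Å for O1-H7 lay 0.02 Å too short.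

The last bond to look at is the one from the ammonium nitrogen to its proton. The saddle point has a bond order of 0.69 for N4-H4. The reactant side shows N4-H4 measuring 1.04 Å at the reactant end, and the saddle point shows an N4-H4 length of 1.11 Å in the transition structure. The forecast of 1.15 Å for N4-H4 ended up 0.04 Å too long. The potential was fitted to ωB97M-V with def2-TZVPD. To match DFT on similar steps, the energy of the saddle point was lowered by three tenths of a kcal/mol. The electronic energies contain no zero-point energy, while a hydrogen moves in this step.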